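Which bonds change in this step, and what does its barrier tell me about a next step of the same kind?

Start from the drawing, where an amide group and an isocyanate group flank one methylene carbon: `N[C:5](=O)[CH2:3][N:7]=[C:9]=O>>N[C:5](=O)[N:7]1[C:9](=O)[CH2:3]1`. The steps classed with this one are steps that start from one molecule, taken from a public data set and computed anew; they share one pattern of bonds with it: a carbon-carbon bond forms, a carbon-nitrogen bond forms, a carbon-carbon bond breaks and a carbon-nitrogen double bond becomes a single bond. In the steps of one class the same bonds change and the same ones share an atom; the members have at most 10 non-hydrogen atoms.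

The reactant is an open chain. C3 is the methylene carbon in the middle, with two hydrogens. On one side it bears C5, the carbonyl carbon of the amide group, which carries an oxygen and an amino group. On the other side it bears N7, the nitrogen of the isocyanate group. N7 is double-bonded to C9, and C9 is double-bonded to its oxygen; C9 has no hydrogen. Four atoms react: C3, C5, N7 and C9. C3-C5 breaks, and C3-C9 forms. C5-N7 forms in the same step, and N7-C9 drops to a single bond. At the saddle point these reacting atoms form a ring of four atoms. The product holds a new three-membered ring of N7, C9 and C3, with C9 as a ring carbonyl carbon, and N7 now bears C5 with its oxygen and amino group.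

Barriers from the minimum at the reactant end of the path, in electronic energy, in the gas phase, on geometries optimised at B3LYP-D3(BJ)/def2-SVP. This step's barrier reads 95.5 kcal/mol at B3LYP-D3(BJ)/def2-SVP and 92.1 kcal/mol at ωB97M-V/def2-TZVP, a move by -3.4 kcal/mol. Of its class 101 steps are computed alike: for them that move has a median of -0.3 kcal/mol, and eight of ten lie between -3.8 kcal/mol and +4.2 kcal/mol: this step lies inside that span. A small median move, -0.3 kcal/mol: the allowance is what to mind; what carries over to a next step computed alike is the barrier at B3LYP-D3(BJ)/def2-SVP plus the class's median, with an allowance of 4.5 kcal/mol, as an estimate of the barrier at ωB97M-V/def2-TZVP: of the steps counted, eight of ten or more bear that out. Left as it stands, this step's 95.5 kcal/mol at B3LYP-D3(BJ)/def2-SVP lies 3.4 kcal/mol from its barrier at ωB97M-V/def2-TZVP; adding the median gives 95.2 kcal/mol and leaves 3.1 kcal/mol: within the allowance. This step belongs to the 101 steps counted.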